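`COCC[CH2:5][N+:1]#[C-:3]`

C5-C3 forms and C5-N1 breaks in `COCC[CH2:5][N+:1]#[C-:3]>>COCC[CH2:5][C:3]#[N:1]`. These are the two bonds that change, and each of them has C5 at one end. No other bond is made or broken anywhere in the molecule.

What does the reactant hold at the reacting end? In `COCC[CH2:5][N+:1]#[C-:3]`, C5 is a methylene carbon bonded to N1, and N1 is triply bonded to C3. C3 is the terminal atom of the chain. As drawn, N1 bears a formal positive charge and C3 a formal negative charge. This end of the molecule is an isocyano group, attached to the chain through its nitrogen.

What does the product hold at that end? In `COCC[CH2:5][C:3]#[N:1]`, C5 is bonded to C3, and C3 is triply bonded to N1. Now N1 is the terminal atom, and the formal charges are gone. This end is a cyano group, attached to the chain through its carbon.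

What stays as it was? Reading from the other end of the chain, a methyl group is bonded to an ether oxygen, and two further methylene groups lead from that oxygen to C5. Every bond along this stretch, up to and including the one that reaches C5, appears on both sides of the arrow. N1 and C3 are joined by a triple bond on both sides as well. The reactant and the product are isomers, so the whole change is a swap of the atom on C5: N1 gives way to C3.

How high is the saddle point between these two structures? Energies are electronic, at B3LYP-D3(BJ)/def2-SVP; the barrier is counted from the minimum at the reactant end of the path; each number in a solvent rests on single points at the gas-phase geometries and is set against the gas phase; 0.5 kcal/mol or less counts as about the same. For the transfer of C5 from N1 to C3, the calculation finds a barrier of 43.3 kcal/mol in the gas phase. In acetonitrile the conductor-like model raises the barrier by 0.5 kcal/mol and SMD lowers it by 0.1 kcal/mol: both count as about the same as in the gas phase. In toluene the conductor-like model raises the barrier by 0.2 kcal/mol and SMD lowers it by 0.2 kcal/mol: both count as about the same as in the gas phase. Between the two solvents in the conductor-like model the barrier differs by 0.3 kcal/mol, which counts as about the same.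

The charges are IAO charges. The labelled atoms are N1 and C3 of the isocyano group and the methylene carbon C5 that carries it as drawn; at them C5-C3 forms and C5-N1 breaks. Signs aside, the labelled atoms bear about as much charge at the transition state as at the reactant end of the path. Take 100 steps computed alike whose labelled atoms bear about as much charge, signs aside, at the transition state: acetonitrile in the conductor-like model lowers the barrier in 48 of them, leaves it about the same in 35 and raises it in 17; this step is among the 35 with about the same barrier; in SMD acetonitrile leaves this step's barrier about the same.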